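`O=[C:6]=[CH:5]F.C1CC1[CH:4]=[O:7]>>O=[C:6]1[C@H:5](F)[C@H:4](C2CC2)[O:7]1`

`O=[C:6]=[CH:5]Br.C1CC1[CH:4]=[O:7]>>O=[C:6]1[C@@H:5](Br)[C@@H:4](C2CC2)[O:7]1`

The two reactions drawn here belong to one class: read from left to right, each is a [2+2] cycloaddition of a ketene with a carbonyl compound to a beta-lactone.

Both the fluoro member and the bromo member share one partner, cyclopropanecarbaldehyde, whose aldehyde carbon C4 carries a cyclopropyl group and a double bond to the oxygen O7. The other partner in each member is a ketene: its central carbon C6 is double-bonded to its own oxygen and to C5. Two bonds form in both reactions, C5-C4 and C6-O7. C5-C6 drops to a single bond, and C4-O7 drops to a single bond. The one group that is changed sits on C5: fluorine in the fluoro member, bromine in the bromo member. C5 gains a bond in the reaction, and the halogen therefore stands directly on a reacting atom. Each product is a beta-lactone, a four-membered ring of three carbons and one oxygen, with the halogen and the cyclopropyl group on neighbouring ring carbons.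

A barrier means, for both members, the height above the separated molecules; every barrier below is computed at B3LYP-D3(BJ)/def2-SVP in the gas phase; each structure is optimised at B3LYP-D3(BJ)/def2-SVP, and the harmonic frequencies are computed on it at the same level; at 1.0 kcal/mol or less a gap counts as too close to call; for the free energies every molecule counts as an ideal gas at 1 atm and 298.15 K; two freely moving molecules have become one body at the saddle point, which trades translation and rotation for vibration, and the free energy counts this trade where the electronic energy does not.

In electronic energy one finds a barrier of 12.7 kcal/mol for the fluoro member and of 16.0 kcal/mol for the bromo member, a gap of 3.3 kcal/mol with the fluoro member as the lower.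

In free energy the calculation gives 26.9 kcal/mol for the fluoro member and 29.8 kcal/mol for the bromo member: the fluoro member has the lower one, by 2.9 kcal/mol.

The barriers move by +14.2 kcal/mol for the fluoro member and by +13.8 kcal/mol for the bromo member between electronic energy and free energy; the bromo member's barrier less the fluoro member's makes a gap of +3.3 kcal/mol before the change and of +2.9 kcal/mol after, a move of 0.4 kcal/mol.

With 461 pairs of 357 reactions of this class counted, a single barrier moves by a median of 14.1 kcal/mol, the gap of a pair by a median of 0.3 kcal/mol, signs left aside; eight of ten gaps keep within 0.8 kcal/mol; the order that is called in electronic energy, in 338 pairs, stands in free energy in 325, is turned round in none and is too close to call in 13; this pair is among those counted.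

Turning to a further pair of the class, take the gap in electronic energy as the estimate of the gap in free energy, usually to within 0.8 kcal/mol; the barriers themselves move at least twice as far: 14.1 kcal/mol in the median against 0.3 kcal/mol; the 0.8 kcal/mol comes from the spread of the gaps' moves and holds nothing of the error of the harmonic treatment.

With 0.4 kcal/mol, the move of this pair's gap lies within the 0.8 kcal/mol that eight of ten keep; the order of the two holds, with the fluoro member the lower in electronic energy as in free energy.

How often such an estimate holds was counted on some computed cases of the class; for further cases it may hold less often.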